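`c1ccc([N-:6][N+:2]#[CH:8])cc1.COC[CH:4]=[CH2:7]`

The ring in which the bonds change holds five reacting atoms at the saddle point, N6, N2, C8, C7 and C4, and the reaction as drawn shows where each of them comes from: `c1ccc([N-:6][N+:2]#[CH:8])cc1.COC[CH:4]=[CH2:7]>>COC[C@H:4]1[N:6](c2ccccc2)[N:2]=[CH:8][CH2:7]1`. As drawn, from left to right, this step is a 1,3-dipolar cycloaddition of a nitrile imine to an alkene.

Start with the left side. N6 carries the phenyl group and the formal negative charge, N2 carries the formal positive charge, and C8 is the terminal carbon on N2. In the other molecule, C4 carries the methoxymethyl chain and C7 is the methylene end of the double bond. On the right, C8-C7 and N6-C4 are new bonds, and C7-C4 drops to a single bond. C8-N2 is drawn triple on the left and double on the right. A five-membered ring closes in the product, with the phenyl group still on N6 and the chain still on C4.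

Where do the structures behind the energies come from? The saddle point and the minima on both sides were optimised at B3LYP-D3(BJ)/def2-SVP in gas phase, and every other level here is a single point on those structures. What happens to the barrier at each of those other levels, in which direction and by how much? And how high is the barrier itself at each level?

Now the energies: unless something else is named, barriers are counted from the separated molecules and given in electronic energy, in the gas phase, at B3LYP-D3(BJ)/def2-SVP.

Take the shifts level by level. For the first single point, from B3LYP-D3(BJ)/def2-SVP to B3LYP/6-31G(d)//B3LYP-D3(BJ)/def2-SVP the barrier, counted from the separated molecules, rises by 5.0 kcal/mol; both barriers are in electronic energy in the gas phase. For the second, which keeps the same basis set, from B3LYP-D3(BJ)/def2-SVP to M06-2X/6-31G(d)//B3LYP-D3(BJ)/def2-SVP the barrier, counted from the separated molecules, rises by 1.3 kcal/mol; both barriers are in electronic energy in the gas phase. The third level has another functional and another basis set, and here from B3LYP-D3(BJ)/def2-SVP to PBE0-D3(BJ)/def2-TZVP//B3LYP-D3(BJ)/def2-SVP the barrier, counted from the separated molecules, rises by 1.3 kcal/mol; both barriers are in electronic energy in the gas phase.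

The last two levels share one functional and differ in basis set. With the first of them, from B3LYP-D3(BJ)/def2-SVP to ωB97X-D/def2-SVP//B3LYP-D3(BJ)/def2-SVP the barrier, counted from the separated molecules, rises by 2.7 kcal/mol; both barriers are in electronic energy in the gas phase. With the second, from B3LYP-D3(BJ)/def2-SVP to ωB97X-D/def2-TZVP//B3LYP-D3(BJ)/def2-SVP the barrier, counted from the separated molecules, rises by 4.6 kcal/mol; both barriers are in electronic energy in the gas phase.

With the shifts told, how high does each barrier stand? Keeping the structures of the saddle point and of the minima on both sides as B3LYP-D3(BJ)/def2-SVP gave them, the barrier in electronic energy above the separated molecules in the gas phase is 2.4 kcal/mol at B3LYP-D3(BJ)/def2-SVP, 7.4 kcal/mol at B3LYP/6-31G(d), 3.7 kcal/mol at M06-2X/6-31G(d), 3.7 kcal/mol at PBE0-D3(BJ)/def2-TZVP, 5.1 kcal/mol at ωB97X-D/def2-SVP and 7.0 kcal/mol at ωB97X-D/def2-TZVP.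

Last comes the energy of the right side against the left, taken in the same order of levels. The geometry's own level comes with a -66.4 kcal/mol reaction energy between the separate, relaxed molecules of the two sides, in electronic energy at B3LYP-D3(BJ)/def2-SVP in the gas phase. The first single point has a -60.0 kcal/mol reaction energy between the separate, relaxed molecules of the two sides, in electronic energy at B3LYP/6-31G(d)//B3LYP-D3(BJ)/def2-SVP in the gas phase. The second has a -74.6 kcal/mol reaction energy between the separate, relaxed molecules of the two sides, in electronic energy at M06-2X/6-31G(d)//B3LYP-D3(BJ)/def2-SVP in the gas phase. The third has a -70.1 kcal/mol reaction energy between the separate, relaxed molecules of the two sides, in electronic energy at PBE0-D3(BJ)/def2-TZVP//B3LYP-D3(BJ)/def2-SVP in the gas phase. The pair that shares one functional has a -75.8 kcal/mol reaction energy between the separate, relaxed molecules of the two sides, in electronic energy at ωB97X-D/def2-SVP//B3LYP-D3(BJ)/def2-SVP in the gas phase and a -68.7 kcal/mol reaction energy between the separate, relaxed molecules of the two sides, in electronic energy at ωB97X-D/def2-TZVP//B3LYP-D3(BJ)/def2-SVP in the gas phase.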